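Look first at the two molecules as drawn. On one side you have `COCc1cccc[n:9]1`, a pyridine ring with a methoxymethyl group on the carbon next to the ring nitrogen, N9. On the other side you have `[Cl:1][CH:3]1CCC1`, a four-membered carbon ring with one chlorine on it. The carbon that bears this chlorine is C3, a secondary carbon with two ring neighbours. Written with labels, the step is `COCc1cccc[n:9]1.C1C[CH:3]([Cl:1])C1>>COCc1cccc[n+:9]1[CH:3]1CCC1.[Cl-:1]`. Which bonds change? Two of them: N9-C3 forms and C3-Cl1 breaks.

The step drawn here, read from left to right, is a Menshutkin-type alkylation of an azine at nitrogen by an alkyl halide.

What barrier should you look for, with the structures alone in front of you? The forecaster reasoned that the group beside N9 would hinder the approach to a secondary carbon. It reasoned that secondary alkyl chlorides react sluggishly with neutral nitrogen nucleophiles. It expected the four-membered ring to resist the widening of the angle at C3. It judged that help from the polar continuum for the leaving chloride would offset none of this.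

And where should the step end? The forecaster reasoned that a cation and a chloride anion made from neutral molecules would lie above the reactants. It thought that the continuum would compensate this charge separation only in part.

Now to the calculation. Barriers are counted from the separated molecules; unless something else is named they are given in electronic energy, in a conductor-like polarizable continuum model of acetonitrile, at ωB97M-V/def2-TZVP//B3LYP-D3(BJ)/ma-def2-SVP (with p functions on hydrogen); the geometries were optimised in that medium too.

For this step the calculation gives a barrier of 26.0 kcal/mol in electronic energy above the separated molecules at ωB97M-V/def2-TZVP//B3LYP-D3(BJ)/ma-def2-SVP (with p functions on hydrogen) in a conductor-like polarizable continuum model of acetonitrile. The blind forecast of 31.0 kcal/mol for the barrier in electronic energy above the separated molecules at ωB97M-V/def2-TZVP//B3LYP-D3(BJ)/ma-def2-SVP (with p functions on hydrogen) in a conductor-like polarizable continuum model of acetonitrile was 5.0 kcal/mol too high.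

What happens to that saddle point when you change the kind of energy? Take the kinds one at a time, keeping the same zero. With zero-point energy you have a barrier of 25.8 kcal/mol in electronic energy with zero-point energy above the separated molecules at ωB97M-V/def2-TZVP//B3LYP-D3(BJ)/ma-def2-SVP (with p functions on hydrogen) in a conductor-like polarizable continuum model of acetonitrile. Enthalpy brings a barrier of 26.2 kcal/mol in enthalpy above the separated molecules at ωB97M-V/def2-TZVP//B3LYP-D3(BJ)/ma-def2-SVP (with p functions on hydrogen) in a conductor-like polarizable continuum model of acetonitrile. Free energy, taken in the harmonic way, brings a barrier of 37.1 kcal/mol in free energy (harmonic, 1 atm) above the separated molecules at ωB97M-V/def2-TZVP//B3LYP-D3(BJ)/ma-def2-SVP (with p functions on hydrogen) in a conductor-like polarizable continuum model of acetonitrile.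

And the soft vibrations? The treatment of low modes after Grimme gives each vibration an entropy between that of a harmonic oscillator and that of a free rotor, closer to the rotor the softer the vibration is, while zero-point energy and enthalpy stay harmonic. With that treatment you get a barrier of 38.4 kcal/mol in free energy (low modes after Grimme, 1 atm) above the separated molecules at ωB97M-V/def2-TZVP//B3LYP-D3(BJ)/ma-def2-SVP (with p functions on hydrogen) in a conductor-like polarizable continuum model of acetonitrile.

The standard state is the next thing to change. Back in the harmonic treatment, you then have a barrier of 35.2 kcal/mol in free energy (harmonic, 1 M) above the separated molecules at ωB97M-V/def2-TZVP//B3LYP-D3(BJ)/ma-def2-SVP (with p functions on hydrogen) in a conductor-like polarizable continuum model of acetonitrile. With the low modes after Grimme, the same change gives a barrier of 36.5 kcal/mol in free energy (low modes after Grimme, 1 M) above the separated molecules at ωB97M-V/def2-TZVP//B3LYP-D3(BJ)/ma-def2-SVP (with p functions on hydrogen) in a conductor-like polarizable continuum model of acetonitrile.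

From where do you count, though? Up to now every count has started at the separated molecules. The two partners also form a complex, and that minimum is a starting point of its own. From there the calculation has a barrier of 30.2 kcal/mol in electronic energy above the complex of the two partners at ωB97M-V/def2-TZVP//B3LYP-D3(BJ)/ma-def2-SVP (with p functions on hydrogen) in a conductor-like polarizable continuum model of acetonitrile. The same starting point in free energy gives a barrier of 30.6 kcal/mol in free energy (harmonic, 1 M) above the complex of the two partners at ωB97M-V/def2-TZVP//B3LYP-D3(BJ)/ma-def2-SVP (with p functions on hydrogen) in a conductor-like polarizable continuum model of acetonitrile.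

Where does the step lead?

The path has a reaction energy of -8.6 kcal/mol in electronic energy between the minima at the two ends of the path at ωB97M-V/def2-TZVP//B3LYP-D3(BJ)/ma-def2-SVP (with p functions on hydrogen) in a conductor-like polarizable continuum model of acetonitrile. The geometry calculation has a reaction energy of -16.0 kcal/mol in electronic energy between the minima at the two ends of the path at B3LYP-D3(BJ)/ma-def2-SVP (with p functions on hydrogen) in a conductor-like polarizable continuum model of acetonitrile. The separated species show a reaction energy of -8.5 kcal/mol in electronic energy between the separate, relaxed molecules of the two sides at ωB97M-V/def2-TZVP//B3LYP-D3(BJ)/ma-def2-SVP (with p functions on hydrogen) in a conductor-like polarizable continuum model of acetonitrile.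

The blind forecast of 9.0 kcal/mol for the reaction energy in electronic energy between the separate, relaxed molecules of the two sides at ωB97M-V/def2-TZVP//B3LYP-D3(BJ)/ma-def2-SVP (with p functions on hydrogen) in a conductor-like polarizable continuum model of acetonitrile was 17.5 kcal/mol too high.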